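`C/[N:6]=[N+:8](\C)[N-:9]C(=O)C(F)(F)F.CO[C:4]#[C:1]C`

The ring of reacting atoms at the saddle point has five members, N6, N8, N9, C1 and C4, and they come from two molecules: `C/[N:6]=[N+:8](\C)[N-:9]C(=O)C(F)(F)F.CO[C:4]#[C:1]C>>CO[C:4]1=[C:1](C)[N:9](C(=O)C(F)(F)F)[N:8](C)[N:6]1C`. The step drawn here, read from left to right, is a 1,3-dipolar cycloaddition of an azimine to an alkyne. The azimine is an open chain of three nitrogen atoms, N6, N8 and N9. N6 carries a methyl group and is joined to N8 by a double bond. N8, the middle atom of the chain, carries a second methyl group and a formal positive charge. N9, the other end of the chain, carries a formal negative charge and a trifluoroacetyl group, bonded to N9 through its carbonyl carbon. The two ends of the chain, N6 and N9, are the atoms that take up new bonds. The alkyne consists of C4 and C1, joined by a triple bond, with a methoxy group bonded to C4 through its oxygen atom and a methyl group on C1. The two alkyne carbons thus carry different groups, and the pairing of ends as drawn is a definite one: C4, with the methoxy group, meets N6, the end with the methyl group, and C1 meets N9, the end with the trifluoroacetyl group. Two bonds form, N6-C4 and N9-C1. In the same step N6-N8 drops to a single bond, and C4-C1 drops from a triple to a double bond. N8-N9 is drawn as a single bond on both sides of the arrow. The formal charges on N8 and N9 are gone in the product. What is new in the product is a five-membered ring of C4, C1, N9, N8 and N6, with three adjacent nitrogen atoms and a carbon-carbon double bond; C4 bears the methoxy group, C1 and each of N6 and N8 a methyl group, and N9 the trifluoroacetyl group. Both barriers count from the separated molecules, at B3LYP-D3(BJ)/def2-SVP, with geometries and harmonic frequencies of that level, as ideal gases at 298.15 K and 1 atm each; in this class two molecules meet at the saddle point. The Gibbs free energy of activation is the electronic barrier plus the changes in zero-point energy and thermal enthalpy, plus the entropy term, which is minus the temperature times the change in entropy. 5.4 kcal/mol in electronic energy, 21.5 kcal/mol in free energy: a correction of +16.1 kcal/mol. Two molecules become one unit at the saddle point, so free motion turns into vibration: the entropy term alone comes to +15.8 kcal/mol. Four in five of 338 counted reactions of the class show a correction from +12.1 kcal/mol to +14.7 kcal/mol, median +13.7 kcal/mol; here it lies over that range. For a further reaction of the class: its electronic barrier plus 13.7 kcal/mol, margin 1.6 kcal/mol: enough in at least four of five counted reactions. 5.4 kcal/mol plus 13.7 kcal/mol makes 19.1 kcal/mol; computed: 21.5 kcal/mol; the gap, 2.4 kcal/mol, lies outside the margin. B3LYP-D3(BJ)/def2-SVP puts this step's electronic barrier too low: on the same geometries ωB97M-V/def2-TZVP gives 12.9 kcal/mol.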